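For the step `COC(=O)[C:2](S(C)(=O)=O)=[N+:8]=[N-:9].FC(F)(F)C[C:4]#[CH:6]>>COC(=O)[C@@:2]1(S(C)(=O)=O)[N:8]=[N:9][C:4](CC(F)(F)F)=[CH:6]1`, which bonds have to be made and broken, what sits at the reacting atoms, and how high is the barrier?

As drawn, from left to right, this step is a 1,3-dipolar cycloaddition of a diazo compound to an alkyne.

The two bonds to be made are C2-C6 and N9-C4; neither is present in the reactants. No bond breaks outright. C2-N8 drops to a single bond, and C6-C4 drops from a triple to a double bond. N8 and N9 stay bonded to each other, with a double bond between them as drawn on both sides.

The diazo compound `COC(=O)[C:2](=[N+:8]=[N-:9])S(C)(=O)=O` holds its reacting atoms in a chain of three: C2, N8, N9. C2 is the diazo carbon and bears no hydrogen; its two substituents are the methyl ester group, joined through the carbonyl carbon, and the methylsulfonyl group, joined through sulfur. N8, the middle atom of the chain, has a formal positive charge, and N9, its end, a formal negative charge.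

The alkyne `[CH:6]#[C:4]CC(F)(F)F` supplies C4 and C6. C6 is the terminal carbon of the alkyne and bears one hydrogen. C4 bears a methylene group, and that methylene carries the trifluoromethyl group. The two ends of the chain meet the alkyne in one particular sense: C2 bonds to the hydrogen-bearing C6, and N9 bonds to the substituted C4.

The product `COC(=O)[C@:2]1(S(C)(=O)=O)[CH:6]=[C:4](CC(F)(F)F)[N:9]=[N:8]1` has a new five-membered ring of C2, N8, N9, C4 and C6, with no formal charges left. C2 is now a ring carbon with four single bonds, to N8, C6, the ester carbon and sulfur, and it is drawn as a stereocentre of one configuration.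

On geometries from B3LYP-D3(BJ)/def2-SVP throughout: electronic energies in the gas phase, with barriers from the separated molecules.

14.7 kcal/mol at B3LYP-D3(BJ)/def2-SVP, 18.6 kcal/mol at B3LYP-D3(BJ)/def2-TZVP: this step's barrier moves by +3.9 kcal/mol between the two.

That move has a median of +2.8 kcal/mol in its class (226 steps computed alike) and runs from +1.8 kcal/mol to +4.6 kcal/mol in eight of ten: this step lies inside that span.

What to allow for on a next step of this class computed alike: 1.8 kcal/mol around the barrier at B3LYP-D3(BJ)/def2-SVP with the class's median added, as in eight of ten or more of these steps.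

Tried on this step: 17.5 kcal/mol expected, 18.6 kcal/mol found at B3LYP-D3(BJ)/def2-TZVP: off by 1.1 kcal/mol, inside the allowance.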